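In `CC(C)[C@@H:2]([CH:7]=[CH2:4])[O:8][C:3](C)=[CH2:6]` the oxygen O8 links two unsaturated arms. On one side stands C2, which carries an isopropyl group and the vinyl unit C7-C4. On the other side stands C3, which carries a methyl group and the methylene end C6. The product `CC(C)/[CH:2]=[CH:7]\[CH2:4][CH2:6][C:3](C)=[O:8]` is a ketone with a cis alkene between C2 and C7. To get there, C6-C4 forms and O8-C2 breaks. C3-O8 rises to a double bond and C2-C7 rises to a double bond. C6-C3 drops to a single bond and C7-C4 drops to a single bond. The reacting atoms form a ring of six atoms at the transition state, in a chair.

The forecaster reasoned that the methyl group on C3 would support the nascent carbonyl and bring the barrier down. It reasoned that the isopropyl group on C2 should steady positive character arising there as the bond to oxygen stretches. The cis alkene was expected to force the isopropyl group into a pseudoaxial place on the chair, which should give back part of that benefit. For the reaction energy, the forecaster argued that the trade of a carbon-carbon double bond for a carbonyl double bond would release energy, and that the cis geometry should trim the release slightly.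

On the convention of the energies: what follows is electronic energy at ωB97M-V/def2-TZVP on geometries from B3LYP-D3(BJ)/def2-SVP in the gas phase wherever nothing else is named, with each barrier counted from the reactant at its lowest located minimum. The saddle point then stands at a barrier of 34.3 kcal/mol in electronic energy above the reactant at its lowest located minimum at ωB97M-V/def2-TZVP//B3LYP-D3(BJ)/def2-SVP in the gas phase. The blind forecast of 27.0 kcal/mol for the barrier in electronic energy above the reactant at its lowest located minimum at ωB97M-V/def2-TZVP//B3LYP-D3(BJ)/def2-SVP in the gas phase came out 7.3 kcal/mol too low. Between the two ends of the step the calculation finds a reaction energy of -18.0 kcal/mol in electronic energy between the separate, relaxed molecules of the two sides at ωB97M-V/def2-TZVP//B3LYP-D3(BJ)/def2-SVP in the gas phase. As to this quantity, the blind forecast of -18.0 kcal/mol for the reaction energy in electronic energy between the separate, relaxed molecules of the two sides at ωB97M-V/def2-TZVP//B3LYP-D3(BJ)/def2-SVP in the gas phase came out exactly right, which counts as a hit.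

The same saddle point carries other numbers once the kind of energy is changed. With vibrations at their lowest level included, going from electronic energy to electronic energy with zero-point energy at B3LYP-D3(BJ)/def2-SVP in the gas phase moves the barrier, counted from the reactant at its lowest located minimum, by 1.0 kcal/mol, which counts as about the same. One kind further, going from electronic energy to enthalpy at B3LYP-D3(BJ)/def2-SVP in the gas phase lowers the barrier, counted from the reactant at its lowest located minimum, by 1.4 kcal/mol. The harmonic treatment yields a barrier of 34.2 kcal/mol in free energy (harmonic, 1 atm) above the reactant at its lowest located minimum at ωB97M-V/def2-TZVP//B3LYP-D3(BJ)/def2-SVP in the gas phase. With the low modes handled after Grimme, the result is a barrier of 33.9 kcal/mol in free energy (low modes after Grimme, 1 atm) above the reactant at its lowest located minimum at ωB97M-V/def2-TZVP//B3LYP-D3(BJ)/def2-SVP in the gas phase. The standard state of a free energy names the reference pressure or concentration at which every species is counted, a molar concentration being the usual choice for dissolved species. At that concentration the computed value is a barrier of 34.2 kcal/mol in free energy (harmonic, 1 M) above the reactant at its lowest located minimum at ωB97M-V/def2-TZVP//B3LYP-D3(BJ)/def2-SVP in the gas phase.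

The starting point of the count is a further choice. The same saddle point also has a barrier of 26.8 kcal/mol in electronic energy above the minimum at the reactant end of the path at ωB97M-V/def2-TZVP//B3LYP-D3(BJ)/def2-SVP in the gas phase.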